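Before anything is allowed to change, what is the molecule as drawn? It is `C=C(C)C(=O)C(C)=O`, and with labels on the atoms that will matter, `C[C:5](=O)[C:3](=O)[C:7](C)=[CH2:4]`. The carbon skeleton is an open chain, and the drawing holds no ring. C5 is the carbonyl carbon of an acetyl group, with a methyl group on one side and C3 on the other. C3 is a carbonyl carbon too, and its other neighbour is C7. C7 bears a methyl group and is double-bonded to C4, a methylene end. Two ketone carbons side by side and then an alkene: that is all the drawing says.

Labels run through the whole chain; which of several like atoms carries a label into the next step is our convention and no finding. From the first structure to the last, by the labels: C4-C5 is there at the end and was not at the start; C3-C5 was there at the start and is not at the end; C3-C4 and C5-C7 form and break again on the way.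

That tells what differs between the two ends and leaves questions open. Which bonds change in each step? What molecule stands between the two steps? How high is each saddle point, and how far has each bond changed there?

The opening question is which atoms change partners. In step 1 C3-C4 and C5-C7 form and C3-C5 breaks. Read onto the drawings, the acetyl carbon C5 is bonded to C3 in the reactant and to C7 in the product, while C3 has C4 as a new neighbour. C7-C4 drops to a single bond. The product is `CC(=O)C1(C)CC1=O`, with labels `C[C:5](=O)[C:7]1(C)[C:3](=O)[CH2:4]1`. The drawing now holds a three-membered ring. Its members are C7, C3 and C4. C3 keeps its carbonyl oxygen, and C7 carries both its methyl group and the acetyl group. C4 is a methylene group in both drawings of this step. Nothing is added and nothing removed, so the two sides are isomers.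

What does that rearrangement cost in energy? Any answer needs its terms laid down beforehand.

All energies here are electronic energies, without zero-point or thermal corrections, at B3LYP-D3/TZVP in the gas phase; a barrier counts from the molecule before its step, optimised on its own. Energies: the RGD1 data set's own, at B3LYP-D3/TZVP; bond orders and charges: ours, at B3LYP-D3(BJ)/def2-SVP on its geometries; the set tied each saddle point to its reaction by a trained classifier and reports no path followed from any of them at a DFT level. The data set lists step 2 in the opposite direction: there the side told here as the reactant is listed as the product, and the barrier told here is counted from the data set's own energies of the saddle point and of that side.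

With the terms in place, the calculation gives a barrier of 81.9 kcal/mol for step 1. The ring-bearing product comes with a reaction energy of 20.0 kcal/mol for step 1. The way back has a reverse barrier of 61.9 kcal/mol for step 1.

What does the saddle point itself look like? There the reacting atoms form a ring of four atoms. The distances are C3-C4 at 1.63 Å and C5-C7 at 2.34 Å and C3-C5 at 1.88 Å at the saddle point of step 1. How much bond goes with each distance? On what the next numbers mean: the charges are IAO charges and the bond orders are of Wiberg's kind, in the IAO basis, at B3LYP-D3(BJ)/def2-SVP on the data set's geometries. The two forming bonds appear as C3-C4 with a bond order of 0.72 at the saddle point of step 1 and C5-C7 with a bond order of 0.21, the breaking one as C3-C5 with a bond order of 0.44. The alkene bond of the drawing shows up as C7-C4 with a bond order of 1.13.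

Now the second step, which has `C[C:5](=O)[C:7]1(C)[CH2:4][C:3]1=O` as its reactant. What changes in it? In step 2 C4-C5 forms and C4-C3 and C5-C7 break. On the drawings the acetyl carbon C5 is bonded to C7 in the reactant and to C4 in the product. C4-C3 breaks. The small ring of the reactant is thereby opened. C7-C3 rises to a double bond. C3 then holds two double bonds, one to C7 and one to its oxygen. The product is `CC(=O)CC(C)=C=O`, with labels `C[C:5](=O)[CH2:4][C:7](C)=[C:3]=O`. It is an open chain in which C4 is a methylene group between C5 and C7, and C7 keeps its methyl group. Here too the two sides are isomers.

How high is the barrier this time? The computed answer is a barrier of 52.2 kcal/mol for step 2. The step carries a reaction energy of -18.0 kcal/mol for step 2. In the other direction stands a reverse barrier of 70.2 kcal/mol for step 2.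

At this saddle point too the reacting atoms form a ring of four atoms. How far apart are they? The optimised structure has C4-C3 at 1.63 Å and C5-C7 at 1.74 Å and C4-C5 at 1.65 Å at the saddle point of step 2. In bond orders, the two breaking bonds stand as C4-C3 with a bond order of 0.71 and C5-C7 with a bond order of 0.59, the forming one as C4-C5 with a bond order of 0.71. Beside them is C7-C3 with a bond order of 1.24.

Both steps are told. May their energies be laid end to end, and what is such a joined profile worth?

This chain is our joining of separate entries of the data set: one entry's product is the next entry's reactant, and its energies in the two entries agree within 0.05 kcal/mol. Whether a molecule would take this road is not something that the numbers say.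

One thing to ask of the joined profile is where its later points stand. This chain ends 2.0 kcal/mol above the starting molecule. The saddle point of step 2 lies 72.2 kcal/mol above the starting molecule: the product of step 1 lies 20.0 kcal/mol above the starting molecule, and step 2's barrier of 52.2 kcal/mol comes on top of that.

The remaining question is where the top of the profile is and which step stands out. The highest point of this chain is the saddle point of step 1, 81.9 kcal/mol above the starting molecule. The largest barrier, 81.9 kcal/mol, is step 1's, and no rise to a later saddle point is larger: judged by electronic energy, step 1 is the slowest step of this chain.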